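`C[C:1](C#N)=[N+:6]=[N-:7].N#C[C:9]#[CH:5]>>C[C@:1]1(C#N)[N:6]=[N:7][CH:5]=[C:9]1C#N`

`C[C:1](c1ccccc1)=[N+:6]=[N-:7].N#C[C:9]#[CH:5]>>C[C@:1]1(c2ccccc2)[N:6]=[N:7][CH:5]=[C:9]1C#N`

One class holds both reactions shown: taken from left to right as drawn, either one is a 1,3-dipolar cycloaddition of a diazo compound to an alkyne.

The cyano member carries a cyano group on C1 where the phenyl member carries a phenyl group, and that is the one change between the two reactions. On the left-hand side of each stand two separate molecules. One is a diazo compound, in which C1 bears a methyl group and the varied group and is doubly bonded to N6, with N7 at the end of the chain. The other is an alkyne, in which C9 bears a cyano group and is triply bonded to C5, which bears a hydrogen. On the right-hand side of each stands a single molecule with a five-membered ring, running C1, N6, N7, C5, C9. The bonds that the right-hand side has and the left-hand side has not are C1-C9 and N7-C5. No pair of bonded atoms comes apart. C1-N6 drops to a single bond, C9-C5 is a double bond in place of a triple bond, and the formal charges on N6 and N7 are gone. The varied group stands directly on C1 on both sides, and C1 is the atom at which C1-N6 and C1-C9 meet.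

At neither level is a structure relaxed again: reactants and products stand as optimised at B3LYP-D3(BJ)/def2-SVP; right-hand side less left-hand side, taken between the separate, relaxed molecules of the two sides: that is either member's reaction energy; which member has the lower, that is the more negative, reaction energy is said only for differences above 1.0 kcal/mol; the reaction energies compared are electronic ones, for the gas phase. At M06-2X/def2-TZVP, -45.4 kcal/mol is computed as the reaction energy of the cyano member, -49.3 kcal/mol as that of the phenyl member; the two differ by 3.9 kcal/mol, with the phenyl member the lower. Taken at ωB97M-V/def2-TZVP, the reaction energy is -50.8 kcal/mol in the cyano member's case and -55.4 kcal/mol in the phenyl member's; the two differ by 4.6 kcal/mol, with the phenyl member the lower. The phenyl member's reaction energy less the cyano member's equals the energy of an exchange on paper, in which the phenyl member's reaction runs forwards and the cyano member's backwards. The step from M06-2X/def2-TZVP to ωB97M-V/def2-TZVP changes the reaction energy of the cyano member by -5.4 kcal/mol and that of the phenyl member by -6.1 kcal/mol; with its sign, the difference is -3.9 kcal/mol before and -4.6 kcal/mol after the change, 0.7 kcal/mol apart. From 315 reactions of this class 329 pairs were formed and counted: this change of level shifts a reaction energy by 5.1 kcal/mol and the difference within a pair by 0.4 kcal/mol, median sizes; in eight pairs out of ten the difference changes by at most 0.7 kcal/mol; ranking is possible at M06-2X/def2-TZVP for 261 pairs: at ωB97M-V/def2-TZVP the ranking comes out the same in 254, opposite in none, too close to call in 7; this pair was itself counted. If the pair is a new one of this class, no correction is applied: the difference at M06-2X/def2-TZVP is taken over at ωB97M-V/def2-TZVP, and eight times out of ten that misses by 0.7 kcal/mol or less; the lower member stays the lower in 254 of 261 pairs that can be ranked; for a single reaction energy the median shift is 5.1 kcal/mol, two times the difference's 0.4 kcal/mol or more; the counts compare one setting with the other and give no verdict on either level. Carried over unchanged, this pair's difference would be off by 0.7 kcal/mol, within the 0.7 kcal/mol allowed; and the phenyl member keeps the lower reaction energy from M06-2X/def2-TZVP to ωB97M-V/def2-TZVP.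

How often such an estimate holds was counted on some computed cases of the class; for further cases it may hold less often.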